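I start with what is drawn. The reactant is `C/[CH:9]=[CH:2]\[CH2:5][O:8]/[CH:4]=[CH:7]/N1CCCC1`. O8 stands in the middle of the chain. On one side it is bonded to the methylene carbon C5, which is bonded to C2, and C2 is double-bonded to C9. C9 carries a methyl group. On the other side O8 is bonded to C4, and C4 is double-bonded to C7. C7 carries the nitrogen of a pyrrolidine ring, a ring of five atoms. The product is `C[C@H:9]([CH:2]=[CH2:5])[C@H:7](N1CCCC1)[CH:4]=[O:8]`.

I go through the bonds one by one. C7-C9 forms. O8-C5 breaks. C4-O8 rises to a double bond, and an aldehyde stands at C4. C5-C2 rises to a double bond, which leaves a vinyl group on C9. C7-C4 drops to a single bond. C2-C9 drops to a single bond. The six reacting atoms form a ring of six at the transition state, and the path I follow is the boat.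

Before any number, I note what a forecaster who saw only the structures expected. The forecaster reasoned that the nitrogen lone pair would push electron density into C7 and would steady the polarised fragment that emerges as oxygen takes up density. It reasoned that this push should bring the barrier down, while the boat arrangement was expected to cost something over a chair. The forecaster argued that the same push should let O8-C5 loosen first, with C7-C9 expected to come after. It expected the transition state to be central. It pictured a single saddle point, and it expected no intermediate on the way.

Now I walk the path. I need conventions. For energies: unless something else is named, an energy here is an electronic energy at B3LYP-D3(BJ)/def2-SVP in the gas phase, and a barrier is counted from the minimum at the reactant end of the path. For the bonds: the bond orders are of Wiberg's kind, in the IAO basis and the charges are IAO charges.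

I look at the start of the stretch, at the two ends C7 and C9 and at the ether link. The calculation finds that at 2% of the stretch of the path in which the bonds change the electronic energy at B3LYP-D3(BJ)/def2-SVP in the gas phase is 11.2 kcal/mol above the minimum at the reactant end of the path, with C7-C9 at 2.93 Å (bond order 0.01), O8-C5 at 1.53 Å (0.86).

Where does the top lie? I commit to one position: the transition state comes at 34% of the stretch of the path in which the bonds change. Its height comes out as a barrier in electronic energy above the minimum at the reactant end of the path at B3LYP-D3(BJ)/def2-SVP in the gas phase that comes to 23.9 kcal/mol. On the same geometry, the second method yields a barrier in electronic energy above the minimum at the reactant end of the path at ωB97M-V/def2-TZVP//B3LYP-D3(BJ)/def2-SVP in the gas phase that comes to 32.8 kcal/mol. Set against the first of these, the blind forecast of 22.0 kcal/mol for the barrier in electronic energy above the minimum at the reactant end of the path at B3LYP-D3(BJ)/def2-SVP in the gas phase lies 1.9 kcal/mol under the calculated value and counts as a hit.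

Which of the two bonds is further along at the top? I read it directly: at the transition state, O8-C5 is further along than C7-C9. On the location of the top, the blind forecast that the transition state would be central holds: judged by how far the bond changes have come, the transition state is central.

Next I look past the top, where the gap between C7 and C9 is the thing to watch. There, at 73% of the stretch of the path in which the bonds change the electronic energy at B3LYP-D3(BJ)/def2-SVP in the gas phase is 16.1 kcal/mol above the minimum at the reactant end of the path, with C7-C9 at 2.14 Å (bond order 0.54), O8-C5 at 2.60 Å (0.04).

Do the two bonds change in turn? I take each by its midpoint. For the ether link, O8-C5 is half changed at 24% of the stretch of the path in which the bonds change. For the new carbon-carbon link, C7-C9 is half changed at 68% of that stretch. The sequence: the blind forecast that O8-C5 would change before C7-C9 along the path holds: along the path O8-C5 changes before C7-C9.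

One question is left, the number of stages. The forecast that the path would run in one stage holds: the path has a single stage.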